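Start with the drawing: `COC(OC)[SiH2:9][CH2:3]/[CH:1]=[CH:2]/C>>COC(OC)[SiH2:9][C@@H:2](C)[CH:1]=[CH2:3]`. Si9 carries two hydrogens and a dimethoxymethyl group, and on the left its fourth bond goes to C3, a methylene carbon. C3 is joined to C1, and C1 is double-bonded to C2, which carries a methyl group and one hydrogen. On the right, Si9 sits on C2, the carbon with the methyl group, and C3 has become a methylene end of a terminal double bond to C1. C2 now has four different groups on it. So Si9-C2 forms and Si9-C3 breaks, C3-C1 rises to a double bond, and C1-C2 drops to a single bond. The dimethoxymethyl group stays on silicon throughout.

As drawn, from left to right, this step is a 1,3-silyl shift of an allylsilane.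

Anyone planning around this step has a few open questions. How high is the barrier? How far does that number move when the geometries stay and the method for the energy changes? Does a solvent move it? And where does the step end up in energy?

Before any number, the ground rules. Unless something else is named, an energy here is an electronic energy at ωB97M-V/def2-TZVP on geometries from B3LYP-D3(BJ)/def2-SVP in the gas phase, and a barrier is counted from the reactant at its lowest located minimum. The calculation finds a barrier of 50.4 kcal/mol in electronic energy above the reactant at its lowest located minimum at ωB97M-V/def2-TZVP//B3LYP-D3(BJ)/def2-SVP in the gas phase.

Now keep the structures and swap the method. The barrier in electronic energy above the reactant at its lowest located minimum in the gas phase, always with the saddle point and the minima on both sides as optimised at B3LYP-D3(BJ)/def2-SVP, comes to 53.4 kcal/mol at B3LYP-D3(BJ)/def2-SVP, 53.6 kcal/mol at B3LYP/6-31G(d), 52.7 kcal/mol at B3LYP-D3(BJ)/6-31G(d), 49.3 kcal/mol at M06-2X/def2-TZVP and 50.4 kcal/mol at ωB97M-V/def2-TZVP. Take the swaps one at a time, each set against the method that built the geometries. In the first swap, the basis set and the dispersion correction both change, and going from B3LYP-D3(BJ)/def2-SVP to B3LYP/6-31G(d)//B3LYP-D3(BJ)/def2-SVP, in electronic energy in the gas phase, moves the barrier, counted from the reactant at its lowest located minimum, by 0.2 kcal/mol, which counts as about the same. The second swap keeps the functional and changes the basis set alone, and going from B3LYP-D3(BJ)/def2-SVP to B3LYP-D3(BJ)/6-31G(d)//B3LYP-D3(BJ)/def2-SVP, in electronic energy in the gas phase, moves the barrier, counted from the reactant at its lowest located minimum, by 0.7 kcal/mol, which counts as about the same. The third swap changes functional and basis set, and going from B3LYP-D3(BJ)/def2-SVP to M06-2X/def2-TZVP//B3LYP-D3(BJ)/def2-SVP, in electronic energy in the gas phase, lowers the barrier, counted from the reactant at its lowest located minimum, by 4.1 kcal/mol.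

So much for the bare molecule. What does a surrounding medium do? Two solvents come in, each treated with two continuum models. For the first solvent, going from the gas phase to a conductor-like polarizable continuum model of acetonitrile at B3LYP-D3(BJ)/def2-SVP, in electronic energy, lowers the barrier, counted from the reactant at its lowest located minimum, by 1.6 kcal/mol. With the other model of that solvent, going from the gas phase to the SMD (solvation model based on density) continuum model of acetonitrile at B3LYP-D3(BJ)/def2-SVP, in electronic energy, lowers the barrier, counted from the reactant at its lowest located minimum, by 1.5 kcal/mol. The second solvent gets the same two treatments. In the first, going from the gas phase to a conductor-like polarizable continuum model of toluene at B3LYP-D3(BJ)/def2-SVP, in electronic energy, moves the barrier, counted from the reactant at its lowest located minimum, by 0.9 kcal/mol, which counts as about the same. In the other, going from the gas phase to the SMD (solvation model based on density) continuum model of toluene at B3LYP-D3(BJ)/def2-SVP, in electronic energy, moves the barrier, counted from the reactant at its lowest located minimum, by 0.3 kcal/mol, which counts as about the same.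

That leaves the far end of the step. The path has a reaction energy in electronic energy between the minima at the two ends of the path at B3LYP-D3(BJ)/def2-SVP in the gas phase that comes to 4.5 kcal/mol. The step has a reaction energy in electronic energy between the minima at the two ends of the path at ωB97M-V/def2-TZVP//B3LYP-D3(BJ)/def2-SVP in the gas phase that comes to 4.0 kcal/mol.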